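Ethyl member: `CC[C:9]1=[C:7](C)[C@H:2]2[N:1]=[N:5][C@:3]1(C)[N:6]=[N:8]2>>CC[c:9]1[c:3](C)[n:5][n:1][cH:2][c:7]1C.[N:8]#[N:6]`. Methoxymethyl member: `COC[C:9]1=[C:7](C)[C@H:2]2[N:1]=[N:5][C@:3]1(C)[N:6]=[N:8]2>>COC[c:9]1[c:3](C)[n:5][n:1][cH:2][c:7]1C.[N:8]#[N:6]`. The pair shown is made of two reactions of a single class: from left to right as drawn, a retro-Diels-Alder loss of dinitrogen from the bicyclic adduct of an azine and an alkyne each time.

Between the two structures one group changes: the ethyl member carries an ethyl group on C9, and the methoxymethyl member carries a methoxymethyl group there, with an oxygen atom between the methylene attached to C9 and the terminal methyl. In both members the left-hand side is one bicyclic molecule, whose bridgeheads C2 and C3 are linked by three two-atom bridges: C7 and C9, N1 and N5, N6 and N8, each pair joined by a double bond. The right-hand side is two molecules: a six-membered ring of C2, C7, C9, C3, N5 and N1, and dinitrogen, made of N6 and N8. Two bonds break, C3-N6 and N8-C2, and no atom pair is bonded on the right that is unbonded on the left. N6-N8, double on the left, is triple on the right. C3-N5, C3-C9, C2-N1, C2-C7, N1-N5 and C9-C7, single or double on the left, are all drawn with one bond type in the six-membered ring. The group stands on C9 on each side. C9 is next to C3, an atom of a breaking bond, and two bonds from C2, the other such carbon.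

The four reaction energies are electronic energies, computed at B3LYP-D3(BJ)/def2-SVP; two reaction energies within 1.0 kcal/mol of each other are too close to call; otherwise the more negative one is named as the lower; one definition serves both members: right-hand side less left-hand side, taken between the separate, relaxed molecules of the two sides; in the solvent model no structure is relaxed again: reactants and products stand as optimised in the gas phase. The ethyl member's reaction energy in the gas phase amounts to -59.0 kcal/mol, the methoxymethyl member's to -57.2 kcal/mol: a difference of 1.8 kcal/mol, and the ethyl member lies lower. Taken in a conductor-like polarizable continuum model of acetonitrile, the reaction energy is -61.0 kcal/mol in the ethyl member's case and -58.6 kcal/mol in the methoxymethyl member's; the ethyl member's reaction energy is the lower of the two, by 2.4 kcal/mol. On paper, the methoxymethyl member's reaction forwards and the ethyl member's backwards add up to an exchange, whose energy is the methoxymethyl member's reaction energy less the ethyl member's. From the gas phase to the conductor-like model of acetonitrile, -2.0 kcal/mol is the shift of the ethyl member's reaction energy and -1.4 kcal/mol that of the methoxymethyl member's; that takes the difference from +1.8 kcal/mol to +2.4 kcal/mol: a change of 0.6 kcal/mol. For 48 pairs from 35 reactions of the class, one reaction energy shifts by 1.8 kcal/mol and a pair's difference by 0.2 kcal/mol (median sizes); in eight pairs out of ten the difference changes by 0.5 kcal/mol at most; a lower member can be named in the gas phase in 26 pairs: in the conductor-like model of acetonitrile the same member is lower in 25, the other in none, and the call is too close in 1; that count includes this pair. If a further pair from the class is to be judged, the difference in the conductor-like model of acetonitrile can be put equal to the one in the gas phase, a rule that is off by 0.5 kcal/mol or less eight times out of ten; the lower member stays the lower in 25 of 26 pairs that can be ranked; one reaction energy alone shifts by 1.8 kcal/mol in the median, at least double the 0.2 kcal/mol of a difference; the 0.5 kcal/mol reflects how the differences scatter, not how accurate the continuum model is. Carried over unchanged, this pair's difference would be off by 0.6 kcal/mol, outside the 0.5 kcal/mol allowed; and the ethyl member keeps the lower reaction energy from the gas phase to the conductor-like model of acetonitrile.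

How often such an estimate holds was counted on some computed cases of the class; for further cases it may hold less often.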